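`Clc1ccc([C:5]#[N+:1][S-:9])cc1.CC(C)(C)[C:2]#[CH:4]`

Two bonds have to be made, C5-C2 and S9-C4, in the step `Clc1ccc([C:5]#[N+:1][S-:9])cc1.CC(C)(C)[C:2]#[CH:4]>>CC(C)(C)[c:2]1[c:5](-c2ccc(Cl)cc2)[n:1][s:9][cH:4]1`. In the nitrile sulfide, C5 carries the chlorophenyl group and is joined to N1, and N1 is joined to S9. The formal charges sit on this chain, plus on N1 and minus on S9. In the alkyne, C2 carries the tert-butyl group and C4 carries a hydrogen. C5-N1 and C2-C4 are drawn as triple bonds in the reactants, and both stand as ring bonds in the product. The product holds a five-membered ring with nitrogen and sulfur side by side and no formal charges. Pairing C5 with C2 places the tert-butyl group on the ring carbon next to the one that bears the chlorophenyl group, while the hydrogen on C4 ends up on the ring carbon bonded to S9.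

As drawn, from left to right, this step is a 1,3-dipolar cycloaddition of a nitrile sulfide to an alkyne.

At which level was the saddle point of this step found? It and the minima on both sides were optimised at B3LYP-D3(BJ)/def2-SVP in the gas phase. Three further levels appear below, and each of them is a single-point energy on those structures.

How high is the saddle point at the level of its own geometry, and where does the product side lie?

Unless something else is named, an energy here is an electronic energy at B3LYP-D3(BJ)/def2-SVP in the gas phase, and a barrier is counted from the separated molecules. The calculation arrives at a barrier of 12.3 kcal/mol in electronic energy above the separated molecules at B3LYP-D3(BJ)/def2-SVP in the gas phase. For the whole step it has a reaction energy in electronic energy between the separate, relaxed molecules of the two sides at B3LYP-D3(BJ)/def2-SVP in the gas phase that comes to -73.8 kcal/mol.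

What do these two quantities come to when the functional stays and the basis set is def2-TZVP, at B3LYP-D3(BJ)/def2-TZVP? This single point yields a barrier of 14.6 kcal/mol in electronic energy above the separated molecules at B3LYP-D3(BJ)/def2-TZVP//B3LYP-D3(BJ)/def2-SVP in the gas phase. In electronic energy in the gas phase, the change from B3LYP-D3(BJ)/def2-SVP to B3LYP-D3(BJ)/def2-TZVP//B3LYP-D3(BJ)/def2-SVP raises the barrier, counted from the separated molecules, by 2.3 kcal/mol. Beside it stands a reaction energy in electronic energy between the separate, relaxed molecules of the two sides at B3LYP-D3(BJ)/def2-TZVP//B3LYP-D3(BJ)/def2-SVP in the gas phase that comes to -71.0 kcal/mol.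

What comes out when the basis set stays def2-SVP and the functional is another one, at ωB97X-D/def2-SVP? Here the step has a barrier of 15.3 kcal/mol in electronic energy above the separated molecules at ωB97X-D/def2-SVP//B3LYP-D3(BJ)/def2-SVP in the gas phase. In electronic energy in the gas phase, the change from B3LYP-D3(BJ)/def2-SVP to ωB97X-D/def2-SVP//B3LYP-D3(BJ)/def2-SVP raises the barrier, counted from the separated molecules, by 3.0 kcal/mol. The two sides of the step stand apart by a reaction energy in electronic energy between the separate, relaxed molecules of the two sides at ωB97X-D/def2-SVP//B3LYP-D3(BJ)/def2-SVP in the gas phase that comes to -82.0 kcal/mol.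

One level remains, and it differs from the level of the geometry in both functional and basis set. What does ωB97M-V/def2-TZVP give for this saddle point? Its single point yields a barrier of 15.8 kcal/mol in electronic energy above the separated molecules at ωB97M-V/def2-TZVP//B3LYP-D3(BJ)/def2-SVP in the gas phase. In electronic energy in the gas phase, the change from B3LYP-D3(BJ)/def2-SVP to ωB97M-V/def2-TZVP//B3LYP-D3(BJ)/def2-SVP raises the barrier, counted from the separated molecules, by 3.5 kcal/mol. For the whole step this level has a reaction energy in electronic energy between the separate, relaxed molecules of the two sides at ωB97M-V/def2-TZVP//B3LYP-D3(BJ)/def2-SVP in the gas phase that comes to -81.7 kcal/mol.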